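At the reactant end of the path stand two separate molecules. The nitrile oxide `C[C:3]#[N+:6][O-:8]` has C3 carrying a methyl group and triply bonded to N6, and N6 carries O8. The formal charges are plus on N6 and minus on O8. The imine `C/[CH:1]=[N:4]/C` has C1 carrying a methyl group and a hydrogen and doubly bonded to N4, and N4 carries a methyl group of its own. The structure at the other end of the path is `C[C:3]1=[N:6][O:8][C@@H:1](C)[N:4]1C`, with a five-membered ring that runs through C3, N6, O8, C1 and N4.

As drawn, from left to right, this step is a 1,3-dipolar cycloaddition of a nitrile oxide to an imine.

The nitrile oxide brings three ring atoms, C3, N6 and O8, and the imine brings two, C1 and N4. Two bonds form, C3-N4 and O8-C1. They join the ends of the chain of three atoms to the two atoms of the carbon-nitrogen double bond. In the drawing, C1-N4 drops to a single bond and C3-N6 drops from a triple to a double bond. N6 and O8 carry formal charges on the reactant side and none on the product side. As drawn, C1 ends up with four different neighbours: O8, N4, a methyl group and a hydrogen.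

Energies and bond orders now enter. Unless something else is named, an energy here is an electronic energy at B3LYP-D3(BJ)/def2-SVP in the gas phase, and a barrier is counted from the complex of the two partners. Charges are IAO charges and bond orders are Wiberg bond orders in the IAO basis. The atoms to look at are C3 and N4, with O8 and C1 beside them: at 2% of the stretch of the path in which the bonds change the electronic energy at B3LYP-D3(BJ)/def2-SVP in the gas phase is 10.0 kcal/mol above the complex of the two partners, with C3-N4 at 2.39 Å (bond order 0.07), O8-C1 at 2.63 Å (0.05).

Where does the transition state lie? The transition state lies at 22% of the stretch of the path in which the bonds change.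

How high is that saddle point? The climb comes out as a barrier in electronic energy above the complex of the two partners at B3LYP-D3(BJ)/def2-SVP in the gas phase that comes to 15.8 kcal/mol. Beside it stands a barrier in electronic energy above the complex of the two partners at ωB97M-V/def2-TZVP//B3LYP-D3(BJ)/def2-SVP in the gas phase that comes to 17.1 kcal/mol.

Do the two new bonds change together or one after the other? Along the path O8-C1 lags behind C3-N4. In the calculation, C3-N4 reaches half of its change at 31% of the stretch of the path in which the bonds change, and O8-C1 reaches half of its change at 56% of that stretch. The path runs in one stage.

Back to C3 and N4, and to O8 and C1, in the ring of five atoms: at 99% of the stretch of the path in which the bonds change the electronic energy at B3LYP-D3(BJ)/def2-SVP in the gas phase is 28.6 kcal/mol below the complex of the two partners, with C3-N4 at 1.42 Å (bond order 1.04), O8-C1 at 1.44 Å (0.92). At 99% of that stretch the path is not yet at its end: the energy there lies 4.3 kcal/mol above the minimum at the product end of the path. The step comes with a -32.9 kcal/mol reaction energy in electronic energy between the minima at the two ends of the path at B3LYP-D3(BJ)/def2-SVP in the gas phase.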